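Frontier orbitals of the two molecules to open with. Partner A is `CC(C)[c:9]1nc[cH:5][n:3][n:2]1`, which bears N2, N3, C5 and C9, and partner B is `[CH:8]#[C:1]c1ccco1`, which bears C1 and C8. Partner A has the HOMO of partner A at -6.4 eV at B3LYP-D3(BJ)/def2-SVP and the LUMO of partner A at -2.1 eV at B3LYP-D3(BJ)/def2-SVP. Partner B has the HOMO of partner B at -6.2 eV at B3LYP-D3(BJ)/def2-SVP and the LUMO of partner B at -0.9 eV at B3LYP-D3(BJ)/def2-SVP. Across the pair, the gap from the HOMO of partner A to the LUMO of partner B at B3LYP-D3(BJ)/def2-SVP, 5.5 eV, is larger than the gap from the HOMO of partner B to the LUMO of partner A at B3LYP-D3(BJ)/def2-SVP, 4.1 eV.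

The step as drawn: `CC(C)[c:9]1nc[cH:5][n:3][n:2]1.c1coc([C:1]#[CH:8])c1>>CC(C)[c:9]1nc[cH:5][cH:8][c:1]1-c1ccco1.[N:3]#[N:2]`. The step drawn here, read from left to right, is a Diels-Alder reaction of a triazine or pyridazine with an alkyne in which dinitrogen leaves in the same kinetic step. From the saddle point the path followed at this level leads down to the aromatic ring and dinitrogen and passes the bicyclic adduct's geometry without stopping at a minimum.

Now read the drawing slowly. Partner A is a six-membered ring holding three nitrogens. The isopropyl group stands on C9, between N2 and the third nitrogen. C5 bears a hydrogen and is bonded to N3. Partner B is a terminal alkyne: C8 bears a hydrogen and C1 bears the furan ring. Two bonds form, C9-C1 and C5-C8. Two bonds break, C9-N2 and N3-C5, and N2 and N3 leave as dinitrogen. Questions to keep open: how long are these four bonds at the saddle point? Which new bond has come further? Where does the saddle point lie on the path? Which partner gives electrons? What does it cost to bend each partner into shape?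

For the new bonds, C9-C1 at the transition state, 2.61 Å, is longer than C5-C8, 1.91 Å. For the bonds to the leaving nitrogens, C9-N2 at the transition state, 1.37 Å, and N3-C5, 1.40 Å, are about the same. For comparison, the path opens with C9-N2 measuring 1.34 Å at the reactant end of the path and N3-C5 measuring 1.33 Å.

Next, how far each bond has come. Charges are IAO charges and bond orders are Wiberg bond orders in the IAO basis, at B3LYP-D3(BJ)/def2-SVP. C5-C8 has covered 34% of the way to its product bond order at the transition state, and C9-C1 has covered 13% of the way to its product bond order. On the breaking side, C9-N2 has covered 12% of the way to its product bond order, and N3-C5 has covered 20% of the way to its product bond order. The four forming and breaking bonds have made 20% of their change in bond order on average, and the saddle point is early. What about the sequence? Along the path C5-C8 changes before C9-C1, and along the path C5-C8 changes before C9-N2. Along the path N3-C5 and C9-N2 change together. The path runs in two stages through a single transition state, with no minimum between them.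

Which way does charge go? Partner B has given up 0.06 e of charge at the transition state, and partner A has taken up 0.06 e of charge at the transition state.

Now the energy. Unless something else is named, an energy here is an electronic energy at M06-2X/def2-TZVP on geometries from B3LYP-D3(BJ)/def2-SVP in the gas phase and a barrier is counted from the separated molecules. The climb comes out as a barrier of 26.4 kcal/mol in electronic energy above the separated molecules at M06-2X/def2-TZVP//B3LYP-D3(BJ)/def2-SVP in the gas phase. On the cost of bending, the electronic distortion energy of partner A at B3LYP-D3(BJ)/def2-SVP in the gas phase, 20.8 kcal/mol, is larger than that of partner B, 12.2 kcal/mol. The 20.8 kcal/mol of electronic energy to distort partner A, the 12.2 kcal/mol of electronic energy to distort partner B and the electronic interaction energy of -14.1 kcal/mol between them add up to the barrier of 18.9 kcal/mol in electronic energy above the separated molecules at B3LYP-D3(BJ)/def2-SVP in the gas phase. The step closes with a reaction energy that comes to -98.4 kcal/mol in electronic energy between the separate, relaxed molecules of the two sides at M06-2X/def2-TZVP//B3LYP-D3(BJ)/def2-SVP in the gas phase.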